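`N[NH:6][CH2:3][NH:1][CH:5]=O`

N6-C5 to make, N1-C5 and C3-N6 to break: `N[NH:6][CH2:3][NH:1][CH:5]=O>>[NH:1]=[CH2:3].N[NH:6][CH:5]=O`. This step is classed by the bonds that change in it: a carbon-nitrogen bond forms, two carbon-nitrogen bonds break and a carbon-nitrogen single bond becomes a double bond; the other members are steps that start from one molecule, taken from a public data set and computed anew, that share this pattern. In the steps of one class the same bonds change and the same ones share an atom; the members have at most 10 non-hydrogen atoms.

The reactant is an open chain of six heavy atoms, with no formal charge anywhere in the drawing. A terminal amino group sits on N6, giving a hydrazine unit with a nitrogen-nitrogen single bond. N6 also carries one hydrogen and is joined to the methylene carbon C3. C3 links N6 to N1, so this carbon stands between two nitrogens. N1 carries one hydrogen and the formyl carbon C5. C5 bears one hydrogen and a doubly bonded oxygen, and N1 is an amide nitrogen. C5 is the atom that changes partner, from N1 to N6. C3 parts from N6, and C3-N1 rises to a double bond in the same step. At the saddle point the reacting atoms N1, C3, N6 and C5 form a ring of four atoms. Two molecules leave the step. One is an imine, with C3 as its methylene end and one hydrogen on N1. The other is a hydrazide, in which the formyl group now stands on N6, next to the terminal amino group.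

The geometries come from B3LYP-D3(BJ)/def2-SVP; the barriers, electronic energies in the gas phase, count from the minimum at the reactant end of the path. This step's barrier reads 66.2 kcal/mol at M06-2X/def2-TZVP and 65.4 kcal/mol at ωB97M-V/def2-TZVP, a move by -0.8 kcal/mol. The class's own record, 162 steps computed alike: a median move of -1.2 kcal/mol, eight of ten from -1.9 kcal/mol to -0.5 kcal/mol: this step lies inside that span. Take the barrier at M06-2X/def2-TZVP of a next step computed alike and add the median of its class; the barrier at ωB97M-V/def2-TZVP should lie within 0.7 kcal/mol of that: it held in eight of ten or more of these steps. Left as it stands, this step's 66.2 kcal/mol at M06-2X/def2-TZVP lies 0.8 kcal/mol from its barrier at ωB97M-V/def2-TZVP; the sum with the median, 65.0 kcal/mol, is 0.4 kcal/mol off, within the allowance. This step belongs to the 162 steps counted.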